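Here is the reaction, and you should read it as the forecaster did, from the structures alone: `c1cc(Nc2cc(N3C[C@@H]4N[C@@H](C4)C3)c[n:9]c2)cc(c1)Cl.[CH3:4][Br:1]>>N1[C@@H]2C[C@H]1CN(c1c[n+:9]([CH3:4])cc(c1)Nc1cccc(c1)Cl)C2.[Br-:1]`. The drawing shows a substitution of halide by a pyridine-type nitrogen.

What comes to mind at first sight? The forecaster thought that N9 would use its lone pair on C4 while bromide left, in one step. It reasoned that two neutral partners would become a separated pair of charges. It expected the transition state to build up that polarity unaided.

What about access to the two reacting atoms? The forecaster judged that the methyl carbon would offer no obstruction, with only hydrogens on it. It reasoned that N9 would be open too, with only ring hydrogens beside it.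

And the two groups on the ring? The forecaster thought that they could not push electrons directly onto N9 from their meta positions, but it expected them to help spread the developing positive charge. It argued that so large and polarisable a substrate should bear the polar transition state better than plain pyridine would. The forecaster inferred that the barrier should be lower than for small amines with methyl halides.

What should the transition state look like? The forecaster reasoned that separating charge would be costly with nothing around the partners, so the transition state should be late. It expected C4-Br1 to be heavily stretched from its normal value. It expected N9-C4 to be fairly short, though well above its final length.

Now to the calculation. Both energies and geometries were produced by OrbMol v2, a neural network potential. Gas-phase electronic energy is meant, measured from the complex of both partners, where nothing else is named. Two bonds change in this step: N9-C4 forms and C4-Br1 breaks.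

How high is the step? The calculation gives a 27.7 kcal/mol barrier. The blind guess of 21.0 kcal/mol for the barrier lies 6.7 kcal/mol under the calculated value. One starting conformer lies behind the barrier.

Next, look at the bonds themselves. Bond orders (Wiberg) and charges were taken from GFN2-xTB. At the saddle point you read N9-C4 with a bond order of 0.38 in the transition state, beside C4-Br1 with a bond order of 0.56.

And the distances? Take the breaking bond. The reactant side has C4-Br1 at 1.94 Å in the path's first minimum, and the saddle point has C4-Br1 measuring 2.46 Å at the transition state. The forecast of 2.48 Å for C4-Br1 is 0.02 Å longer than the calculated value.

Now turn to the forming bond. The product has N9-C4 measuring 1.49 Å at the product end of the path, and the saddle point has an N9-C4 distance of 1.93 Å in the transition state. The forecast of 2.05 Å for N9-C4 is 0.12 Å longer than the calculated value. The potential was built to copy ωB97M-V/def2-TZVPD.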